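`CS[C:4](=[S:2])[O:3][c:8]1cccc(C2OCCO2)c1`

One bond to make, C8-S2, and one to break, C8-O3: those are the two you look for in this reaction, `CS[C:4](=[S:2])[O:3][c:8]1cccc(C2OCCO2)c1>>CS[C:4]([S:2][c:8]1cccc(C2OCCO2)c1)=[O:3]`. The step drawn here, read from left to right, is a 1,3 shift of an aryl group from oxygen to sulfur in O-aryl thiono compounds. What is the reactant? Take C4 as your centre: in `CS[C:4](=[S:2])[O:3][c:8]1cccc(C2OCCO2)c1` it carries three neighbours, a sulfur atom with a methyl group on it, S2 through a double bond, and O3 through a single bond. O3 links on to C8, a carbon of a benzene ring, and C8 has its two ring neighbours beside O3 and no hydrogen. What else is on that ring? One substituent, meta to C8: a carbon bearing one hydrogen and two oxygen atoms, and these oxygens belong to a five-membered ring closed by two methylene carbons, a cyclic acetal. How far apart are the atoms of the new bond? S2 stands three bonds from C8, along the chain S2, C4, O3, C8. What is new in the product, `CS[C:4](=[O:3])[S:2][c:8]1cccc(C2OCCO2)c1`? C8-S2 forms and C8-O3 breaks, O3-C4 rises to a double bond, and C4-S2 drops to a single bond. C8 now bears S2, and C4 bears O3 as a carbonyl oxygen. Gas phase, electronic energies, barriers from the reactant at its lowest located minimum; the geometries come from B3LYP-D3(BJ)/def2-SVP. This step's barrier reads 44.9 kcal/mol at M06-2X/def2-TZVP and 42.4 kcal/mol at ωB97M-V/def2-TZVP, a move by -2.5 kcal/mol. In its class 253 steps are computed alike, median move -2.6 kcal/mol; eight of ten moves range from -2.8 kcal/mol to -2.4 kcal/mol: this step lies inside that span. For a next step of this class computed alike: add the class's median to the barrier at M06-2X/def2-TZVP and allow for 0.2 kcal/mol: in eight of ten or more of these steps the sum lay that near the barrier at ωB97M-V/def2-TZVP. Left as it stands, this step's 44.9 kcal/mol at M06-2X/def2-TZVP lies 2.5 kcal/mol from its barrier at ωB97M-V/def2-TZVP; the sum with the median is 42.3 kcal/mol, 0.1 kcal/mol the distance left: within the allowance. This step belongs to the 253 steps counted.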